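I start with what is drawn. `C[N-:4][N+:8]#[C:9]c1ccc([N+](=O)[O-])cc1` carries a methyl group on N4 and a para-nitrophenyl ring on C9. N4 bears the formal negative charge, and N8 bears the formal positive charge. N8 sits between N4 and C9, so the three atoms form a chain with a reacting atom at each end. `OC[C:1]#[CH:6]` carries a hydroxymethyl group on C1 and a bare hydrogen on C6. C1 and C6 are joined by the triple bond.

Each end of the chain must bond to one carbon of that triple bond. This closes a five-membered ring with two nitrogens side by side. There are two ways to pair the atoms, and I write both. One way is `C[N-:4][N+:8]#[C:9]c1ccc([N+](=O)[O-])cc1.OC[C:1]#[CH:6]>>C[n:4]1[n:8][c:9](-c2ccc([N+](=O)[O-])cc2)[c:1](CO)[cH:6]1`. Here C9-C1 forms and N4-C6 forms. This path goes by the name substituted carbon at carbon. The other way is `C[N-:4][N+:8]#[C:9]c1ccc([N+](=O)[O-])cc1.OC[C:1]#[CH:6]>>C[n:4]1[n:8][c:9](-c2ccc([N+](=O)[O-])cc2)[cH:6][c:1]1CO`. Here C9-C6 forms and N4-C1 forms. This path goes by the name substituted carbon at nitrogen. On the substituted carbon at carbon path the hydroxymethyl group ends up on a ring carbon bonded to C9. On the substituted carbon at nitrogen path it ends up on a ring carbon bonded to N4.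

Which pairing would one expect from the structures alone? The forecaster reasoned that C9 would be the strong end of the chain. It reasoned that the hydroxymethyl group would push density toward C1 and deplete C6, which is probably mistaken, as an alkyl-type group on C1 usually leaves C6 the more electron-rich carbon. The forecaster expected that C6 would then be the strong end of the triple bond. It thought that matching C9 with C6 would give the better orbital overlap. The forecaster argued that bringing the para-nitrophenyl ring toward the hydroxymethyl-bearing C1 would cost repulsion. It judged that the methyl group on N4 would be small enough to tolerate the hydroxymethyl group beside it. The forecaster expected that the substituted carbon at nitrogen path would have the lower barrier. It expected that the gap would be clear but not large.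

Unless something else is named, barriers are counted from the separated molecules and given in electronic energy, in the gas phase, at ωB97M-V/def2-TZVP//B3LYP-D3(BJ)/def2-SVP. The blind forecast that the substituted carbon at nitrogen path would have the lower barrier holds: the barrier in electronic energy above the separated molecules at ωB97M-V/def2-TZVP//B3LYP-D3(BJ)/def2-SVP in the gas phase on the substituted carbon at carbon path, 5.4 kcal/mol, is higher than that on the substituted carbon at nitrogen path, 2.4 kcal/mol. On the size of the gap between the paths, the blind forecast of 2.0 kcal/mol for the gap by which the substituted carbon at nitrogen path would lie below the other, both barriers taken in electronic energy above the separated molecules at ωB97M-V/def2-TZVP//B3LYP-D3(BJ)/def2-SVP in the gas phase, came out 1.0 kcal/mol too small, which counts as a hit.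

I set the two paths side by side once more. The barrier in electronic energy above the separated molecules at ωB97M-V/def2-TZVP//B3LYP-D3(BJ)/def2-SVP in the gas phase of the substituted carbon at nitrogen path lies 3.0 kcal/mol below that of the substituted carbon at carbon path. The substituted carbon at nitrogen path is favoured over the substituted carbon at carbon path, of the paths computed. I hold one more pair of barriers beside these. The barrier in electronic energy above the separated molecules at B3LYP-D3(BJ)/def2-SVP in the gas phase on the substituted carbon at nitrogen path, -2.2 kcal/mol, is lower than that on the substituted carbon at carbon path, 3.7 kcal/mol. Next I check the two products. The reaction energy in electronic energy between the separate, relaxed molecules of the two sides at ωB97M-V/def2-TZVP//B3LYP-D3(BJ)/def2-SVP in the gas phase on the substituted carbon at carbon path, -118.8 kcal/mol, is higher than that on the substituted carbon at nitrogen path, -119.9 kcal/mol.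

Now I go to the transition states themselves. The charges are IAO charges and the bond orders are of Wiberg's kind, in the IAO basis, at B3LYP-D3(BJ)/def2-SVP. The transition state is early in both paths. How far has each forming bond come? I take the substituted carbon at carbon path. C9-C1 has covered 16% of the way to its product bond order at the transition state of the substituted carbon at carbon path, and N4-C6 has covered 17% of the way to its product bond order. At the transition state of the substituted carbon at carbon path, N4-C6 and C9-C1 are about equally far along. Now I take the substituted carbon at nitrogen path. C9-C6 has covered 19% of the way to its product bond order at the transition state of the substituted carbon at nitrogen path, and N4-C1 has covered 12% of the way to its product bond order.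

I turn to the charges at the two transition states. I begin with N4. The charge on N4 at the transition state of the substituted carbon at nitrogen path, -0.22 e, is more negative than that at the transition state of the substituted carbon at carbon path, -0.18 e. Next comes C9. The charge on C9 at the transition state of the substituted carbon at nitrogen path, 0.07 e, is more positive than that at the transition state of the substituted carbon at carbon path, 0.02 e. Does the charge on C9 go along with the barrier here? In this pair the lower barrier in electronic energy above the separated molecules at ωB97M-V/def2-TZVP//B3LYP-D3(BJ)/def2-SVP in the gas phase goes with the more positive charge on C9 at the transition state.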